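In `Cl[C:7]1=[CH:3]C[CH:9]=[CH:6]1` a chlorine sits on C7, next to the ring carbon C3, and a methylene group links C3 to C9, so the ring has five atoms and the four carbons C3, C7, C6 and C9 form the diene. In `CC(=O)OC[CH:4]=[O:5]` the aldehyde carbon C4 carries the acetoxymethyl arm and a double bond to O5. Drawn whole, the step is `Cl[C:7]1=[CH:3]C[CH:9]=[CH:6]1.CC(=O)OC[CH:4]=[O:5]>>CC(=O)OC[C@H:4]1[C@@H:3]2C[C@@H:9]([CH:6]=[C:7]2Cl)[O:5]1`. As drawn, from left to right, this step is a hetero-Diels-Alder reaction of a diene with a heterodienophile. The new bonds are C3-C4 and C9-O5. C4-O5 drops to a single bond, C3-C7 and C6-C9 drop to single bonds, and C7-C6 rises to a double bond. At the transition state the reacting atoms form a ring of six atoms, with the endo arrangement.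

The forecaster reasoned that the strong carbonyl pi bond would make the aldehyde a poor dienophile. It thought that the acetoxy group would lower the carbonyl acceptor level somewhat. It judged that the chlorine would mildly deactivate the diene. The forecaster reasoned that exchanging two pi bonds for two sigma bonds would release energy. It expected the bicyclic oxygen bridge to give back part of that energy. It thought that the retained chlorovinyl conjugation would recover a little.

The setting, unless another is named: electronic energy, ωB97M-V/def2-TZVP//B3LYP-D3(BJ)/def2-SVP, the gas phase, with a barrier measured from the separated molecules. The calculation arrives at a barrier that comes to 16.5 kcal/mol in electronic energy above the separated molecules at ωB97M-V/def2-TZVP//B3LYP-D3(BJ)/def2-SVP in the gas phase. The blind forecast of 25.0 kcal/mol for the barrier in electronic energy above the separated molecules at ωB97M-V/def2-TZVP//B3LYP-D3(BJ)/def2-SVP in the gas phase proved 8.5 kcal/mol too high. Zero-point energy is the next term, with a barrier that comes to 18.8 kcal/mol in electronic energy with zero-point energy above the separated molecules at ωB97M-V/def2-TZVP//B3LYP-D3(BJ)/def2-SVP in the gas phase. Enthalpy yields a barrier that comes to 18.0 kcal/mol in enthalpy above the separated molecules at ωB97M-V/def2-TZVP//B3LYP-D3(BJ)/def2-SVP in the gas phase. The free energy of activation is the difference in free energy between the saddle point and its starting point, the quantity that enters a rate constant. Its harmonic form shows a barrier that comes to 32.3 kcal/mol in free energy (harmonic, 1 atm) above the separated molecules at ωB97M-V/def2-TZVP//B3LYP-D3(BJ)/def2-SVP in the gas phase. Low modes after Grimme give a barrier that comes to 33.0 kcal/mol in free energy (low modes after Grimme, 1 atm) above the separated molecules at ωB97M-V/def2-TZVP//B3LYP-D3(BJ)/def2-SVP in the gas phase. A change of standard state brings a barrier that comes to 30.4 kcal/mol in free energy (harmonic, 1 M) above the separated molecules at ωB97M-V/def2-TZVP//B3LYP-D3(BJ)/def2-SVP in the gas phase. With both refinements the series closes on a barrier that comes to 31.1 kcal/mol in free energy (low modes after Grimme, 1 M) above the separated molecules at ωB97M-V/def2-TZVP//B3LYP-D3(BJ)/def2-SVP in the gas phase.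

The count can also start from the complex of the two partners, the minimum at the reactant end of the path. From that zero the calculation places a barrier that comes to 21.9 kcal/mol in electronic energy above the complex of the two partners at ωB97M-V/def2-TZVP//B3LYP-D3(BJ)/def2-SVP in the gas phase. The same zero carries a barrier that comes to 25.7 kcal/mol in free energy (low modes after Grimme, 1 M) above the complex of the two partners at ωB97M-V/def2-TZVP//B3LYP-D3(BJ)/def2-SVP in the gas phase. Counted from the complex of the two partners the barrier in electronic energy at B3LYP-D3(BJ)/def2-SVP in the gas phase is 8.1 kcal/mol higher than counted from the separated molecules. The depth of the complex is no sharp number here: in a double-zeta basis close partners borrow each other's basis functions, and that lowers both the complex and the transition state by a few kcal/mol against the separated molecules.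

The step has a -8.9 kcal/mol reaction energy in electronic energy between the minima at the two ends of the path at ωB97M-V/def2-TZVP//B3LYP-D3(BJ)/def2-SVP in the gas phase. It also has a -5.2 kcal/mol reaction energy in electronic energy between the minima at the two ends of the path at B3LYP-D3(BJ)/def2-SVP in the gas phase. It further has a -14.3 kcal/mol reaction energy in electronic energy between the separate, relaxed molecules of the two sides at ωB97M-V/def2-TZVP//B3LYP-D3(BJ)/def2-SVP in the gas phase. The blind forecast of -13.0 kcal/mol for the reaction energy in electronic energy between the separate, relaxed molecules of the two sides at ωB97M-V/def2-TZVP//B3LYP-D3(BJ)/def2-SVP in the gas phase proved 1.3 kcal/mol too high, which counts as a hit.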